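The labels in `Cl[C:1]1=[C:3](c2ccco2)[C@@H:4]2CC[C@H:2]1[C:8]2=[O:9]>>[O+:9]#[C-:8].Cl[C:1]1=[CH:2]CC[CH:4]=[C:3]1c1ccco1` name the bonds to be made and broken. As drawn, from left to right, this step is a cheletropic loss of carbon monoxide from a cyclic ketone to a diene.

Which bonds are gone on the product side? C2-C8 and C4-C8 break, and these are the two bonds that hold the carbonyl carbon C8 in the reactant. No pair of atoms that stands apart on the left is joined on the right.

What is the molecule on the left? It is a bicyclic ketone, `[O:9]=[C:8]1[C@H:4]2CC[C@@H:2]1[C:1](Cl)=[C:3]2c1ccco1`, with C2 and C4 as its bridgeheads. Three bridges join them: C8 alone, which carries O9 as a carbonyl group; C1 and C3, joined by a double bond; and a pair of methylene groups.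

What sits at the reacting atoms? C2 and C4 each carry one hydrogen. C1 carries chlorine, and C3 carries a furan ring, bound through the ring carbon next to the ring oxygen.

What stands on the right? One molecule is carbon monoxide, `[C-:8]#[O+:9]`, drawn with a triple bond between C8 and O9, a formal negative charge on C8 and a formal positive charge on O9. The other is the diene `Cl[C:1]1=[CH:2]CC[CH:4]=[C:3]1c1ccco1`, a six-membered carbon ring. In this ring C2-C1 rises to a double bond, C3-C4 rises to a double bond, and C1-C3 drops to a single bond.

A reaction energy is the difference between the separate, relaxed molecules of the two sides; the geometries come from B3LYP-D3(BJ)/def2-SVP and stay the same at both levels; electronic energies in the gas phase are used throughout. From B3LYP-D3(BJ)/def2-SVP to ωB97M-V/def2-TZVP this step's reaction energy goes from 14.6 kcal/mol to 10.8 kcal/mol: a shift of -3.8 kcal/mol. Among the 454 steps counted for this class, the median shift is -4.6 kcal/mol, with eight of ten between -6.5 kcal/mol and -3.4 kcal/mol; among those counted, this step lies inside that span. Given a further step of the class, the estimate of the reaction energy at ωB97M-V/def2-TZVP is the value at B3LYP-D3(BJ)/def2-SVP less 4.6 kcal/mol, give or take 1.9 kcal/mol, that span's farthest reach from its median; that margin is on the change of level alone. For this step the rule yields 14.6 kcal/mol less 4.6 kcal/mol, that is 10.0 kcal/mol, against 10.8 kcal/mol at ωB97M-V/def2-TZVP, 0.8 kcal/mol away, inside the margin.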